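`COC[NH2+:4][BH3-:6].Brc1ccc([N:9]=[CH2:3])cc1`

Two bonds form and two break in this case: H4-N9 and H6-C3 are the new ones, while H4-N4 and B6-H6 are lost. The reaction as drawn is `COC[NH2+:4][BH3-:6].Brc1ccc([N:9]=[CH2:3])cc1>>COC[NH:4][BH2:6].Brc1ccc([NH:9][CH3:3])cc1`.

As drawn, from left to right, this step is a transfer of two hydrogens from an amine borane to an imine.

On the left, N4 carries a formal positive charge and B6 a formal negative one. N4 bears H4, a second hydrogen and the methoxymethyl group; B6 bears H6 and two further hydrogens. N4 and B6 are joined on both sides of the arrow, and on the right both formal charges are gone. In the other partner, C3 is a methylene end, double-bonded to N9, and N9 carries a benzene ring with bromine at the para position. The drawing on the right has the former H4 on N9 and the former H6 on C3, and C3 is then a methyl carbon. C3-N9 drops to a single bond. Each moving hydrogen thus has one atom to leave and one to enter: H4 passes from N4 to N9, H6 from B6 to C3. Counting neighbours, B6 and N4 each go from four to three, C3 from three to four, and N9 from two to three. The methoxymethyl group and the bromine-bearing ring stand unchanged on both sides.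

The drawing leaves open where the transition state lies on the path, how far the bonds have moved there, and how the two changes at H4 relate to each other. These are taken in turn along the path.

Unless the sentence names something else, read every energy as electronic energy at B3LYP-D3(BJ)/def2-SVP in the gas phase and every barrier as measured from the complex of the two partners. Bond orders are Wiberg bond orders in the IAO basis.

Where on the path does the transition state lie? The transition state is reached at 48% of the stretch of the path in which the bonds change. The atoms to watch are H6, between B6 and C3, and H4, between N4 and N9: once 48% of the stretch of the path in which the bonds change lies behind, the electronic energy at B3LYP-D3(BJ)/def2-SVP in the gas phase has come to 13.5 kcal/mol above the complex of the two partners; H4-N9 measures 1.45 Å (bond order 0.31), H6-C3 measures 1.32 Å (0.50), H4-N4 measures 1.18 Å (0.57), B6-H6 measures 1.42 Å (0.44). The calculation assigns this saddle point a barrier of 13.5 kcal/mol at B3LYP-D3(BJ)/def2-SVP in the gas phase, in electronic energy, above the complex of the two partners. Beside it stands a barrier of 19.0 kcal/mol at ωB97M-V/def2-TZVP//B3LYP-D3(BJ)/def2-SVP in the gas phase, in electronic energy, above the complex of the two partners.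

How far have the four bonds moved at the transition state, judged by bond order? The four forming and breaking bonds have made 42% of their change in bond order at the transition state, on average: by that measure (under 40% early, over 60% late) it is central; where it lies on the way, in per cent of the stretch, is another measure. And how do H4-N4 and H4-N9 stand to each other at that point? At the transition state, H4-N4 and H4-N9 are about equally far along. Do these two bonds change together or one after the other along the path? Along the path H4-N4 and H4-N9 change together. The path has a single stage.

Then C3 and N9 are the atoms to look at: once 75% of the stretch of the path in which the bonds change lies behind, the electronic energy at B3LYP-D3(BJ)/def2-SVP in the gas phase has come to 6.2 kcal/mol below the complex of the two partners; H4-N9 measures 1.03 Å (bond order 0.81), H6-C3 measures 1.13 Å (0.81), H4-N4 measures 1.80 Å (0.09), B6-H6 measures 1.71 Å (0.13).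

The point at 75% of that stretch is not the path's end: its energy stands 22.3 kcal/mol above the minimum at the product end of the path. The calculation gives a reaction energy of -28.5 kcal/mol at B3LYP-D3(BJ)/def2-SVP in the gas phase, in electronic energy, between the minima at the two ends of the path.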